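Which bonds have to be made and broken in `C[CH:9]([OH:3])[NH:1][C:7](=O)O>>[H]/[N:1]=[CH:9]\C.O=[C:7](O)[OH:3]`, and how high is the barrier of this step?

One bond has to be made, C7-O3, and two have to be broken, N1-C7 and C9-O3. Its class: steps of two public data sets, computed anew, in which bonds between the same elements form, break and change their order in the same pattern.

Start with the reactant and go along its chain. C9 carries a methyl group, one hydrogen, the hydroxyl oxygen O3 and the nitrogen N1. N1 carries one hydrogen and links C9 to C7. C7 is the carbon of a carboxyl group: it bears a carbonyl oxygen and a hydroxyl group of its own, and N1 is its third neighbour. The molecule is therefore a carbamic acid with C9 as the substituent carbon on its nitrogen.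

As drawn, O3 and C7 are three bonds apart, along the chain O3, C9, N1, C7. In this step O3 gives up C9 and takes C7 as its partner, and N1 gives up C7. At the saddle point the reacting atoms C9, O3, C7 and N1 form a ring of four atoms. No bond to hydrogen is among the changes: C9, N1 and O3 each keep the hydrogen they carry.

The one molecule becomes two. The first is an imine: C9-N1 rises to a double bond, C9 bears its methyl group and hydrogen, and N1 bears its hydrogen alone. The second is carbonic acid: the new bond gives C7 the hydroxyl group of O3 as a third oxygen.

Geometries from B3LYP-D3(BJ)/def2-SVP; on them electronic energies in the gas phase, barriers from the minimum at the reactant end of the path. -3.5 kcal/mol: by so much this step's barrier moves from M06-2X/def2-TZVP, 71.7 kcal/mol, to ωB97M-V/def2-TZVP, 68.2 kcal/mol. The class's own record, 143 steps computed alike: a median move of -3.2 kcal/mol, eight of ten from -3.8 kcal/mol to -2.0 kcal/mol: this step lies inside that span. Add the class's median to a barrier at M06-2X/def2-TZVP: in eight of ten or more of these steps the sum lay within 1.2 kcal/mol of the barrier at ωB97M-V/def2-TZVP; on a next step of the class allow for as much. For this step too the sum came within the allowance: 68.5 kcal/mol, 0.3 kcal/mol from its barrier at ωB97M-V/def2-TZVP; taken as it is, the barrier at M06-2X/def2-TZVP misses that at ωB97M-V/def2-TZVP by 3.5 kcal/mol; this step is one of the 143 steps counted.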